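Around the reacting atoms of this step sit a silicon with two methyl groups and one hydrogen, a trifluoromethyl group and a difluoromethyl group: `C[SiH:1](C)[O:8]/[C:5](C(F)(F)F)=[CH:6]\[C:7](C(F)F)=[O:4]>>C[SiH:1](C)[O:4]/[C:7](C(F)F)=[CH:6]\[C:5](C(F)(F)F)=[O:8]`. As drawn, from left to right, this step is a 1,5-shift of a silyl group between the two oxygens of a silyl enol ether of a 1,3-dicarbonyl compound.

What does the reactant carry at each reacting atom? In `C[SiH:1](C)[O:8]/[C:5](=[CH:6]\[C:7](=[O:4])C(F)F)C(F)(F)F`, Si1 is bonded to O8 and also carries its two methyl groups and its hydrogen. O8 is the oxygen on C5, and C5 bears the trifluoromethyl group as well. C5 is joined by a double bond to C6, which bears one hydrogen. C6 is joined by a single bond to C7, the ketone carbon, which bears the difluoromethyl group and has O4 as its carbonyl oxygen. As drawn, O8 and C7 stand cis across the C6-C5 double bond.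

Which bonds change? Two of them are bonds at silicon: O4-Si1 forms and O8-Si1 breaks. The other four lie in the chain between the two oxygens. C7-C6 rises to a double bond and C5-O8 rises to a double bond, while O4-C7 drops to a single bond and C6-C5 drops to a single bond. The methyl groups, the hydrogen on silicon and both fluorinated groups keep their bonds as drawn.

What is new in the product? In `C[SiH:1](C)[O:4]/[C:7](=[CH:6]\[C:5](=[O:8])C(F)(F)F)C(F)F`, silicon stands on O4, C7 bears that silyloxy oxygen and the difluoromethyl group, and C5 is now a ketone carbon bearing the trifluoromethyl group. The two ends of the chain differ in their fluorinated groups, and the product is a constitutional isomer of the reactant.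

Barriers from the reactant at its lowest located minimum, in electronic energy, in the gas phase, on geometries optimised at B3LYP-D3(BJ)/def2-SVP. This step's barrier reads 10.7 kcal/mol at B3LYP/def2-SVP and 11.0 kcal/mol at B3LYP-D3(BJ)/def2-SVP, a move by +0.3 kcal/mol. Eight of ten of the 96 steps of its class computed alike show a move between -0.8 kcal/mol and +0.4 kcal/mol, with a median of -0.3 kcal/mol: this step lies inside that span. A small median move, -0.3 kcal/mol: what counts on a next step of this class computed alike is the allowance, 0.7 kcal/mol around the barrier at B3LYP/def2-SVP with the median added: it held in eight of ten or more of these steps. This step's own sum, 10.4 kcal/mol, misses its barrier at B3LYP-D3(BJ)/def2-SVP by 0.6 kcal/mol: within the allowance; taken as it is, the barrier at B3LYP/def2-SVP misses that at B3LYP-D3(BJ)/def2-SVP by 0.3 kcal/mol; this step is itself among the 96 steps counted.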